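Which bonds break, and what changes at each labelled atom, when the ketone in this step gives up its carbonyl carbon as carbon monoxide?

Read off the drawing, `C[C@H:9]1[C:2](=[O:1])[CH2:6][CH:5]=[C:8]1c1cc(F)cc(F)c1>>C/[CH:9]=[C:8](/c1cc(F)cc(F)c1)[CH:5]=[CH2:6].[C-:2]#[O+:1]` places the carbonyl carbon C2 between C9, which bears a methyl group, and the methylene carbon C6. As drawn, from left to right, this step is a cheletropic loss of carbon monoxide from a cyclic ketone to a diene.

C9 also carries one hydrogen and is a stereocentre. Its other ring neighbour is C8, which bears the difluorophenyl ring, with each of the two fluorines meta to the aryl carbon bonded to C8. The other ring neighbour of C6 is C5, which carries one hydrogen and is joined to C8 by a double bond. The ketone is a five-membered ring with one carbon-carbon double bond.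

The product side holds two molecules: an open-chain diene, with its two double bonds along C9, C8, C5 and C6, and carbon monoxide. C9-C2 and C6-C2 break, and O1 is the one atom still bonded to C2. No pair of atoms that stands apart in the ketone is bonded on the product side. C9-C8 rises to a double bond, C5-C6 rises to a double bond, and C8-C5 drops to a single bond. C2-O1, drawn double in the ketone, is drawn triple in carbon monoxide, with a formal negative charge on C2 and a formal positive charge on O1. The stereocentre at C9 is gone in the diene, where the methyl group is drawn trans to the difluorophenyl ring across C9-C8. C6 is the terminal methylene carbon of the diene.

Reaction energies are differences between the separate, relaxed molecules of the two sides; electronic energies in the gas phase are used throughout; the geometries come from B3LYP-D3(BJ)/def2-SVP and stay the same at both levels. This step's reaction energy reads 25.1 kcal/mol at M06-2X/def2-TZVP and 26.4 kcal/mol at ωB97M-V/def2-TZVP, a shift of +1.3 kcal/mol. In this class, with 454 steps counted, the same change of level shifts the reaction energy by +1.8 kcal/mol in the median, by +1.0 kcal/mol to +2.6 kcal/mol in eight of ten; among those counted, this step lies inside that span. For a further step of this class, the reaction energy at ωB97M-V/def2-TZVP is estimated as the one at M06-2X/def2-TZVP plus 1.8 kcal/mol, allowing 0.8 kcal/mol, as far as that span reaches from the median; the margin is on the shift between the two levels alone, not on how accurate either level is. This step by the rule: 25.1 kcal/mol plus 1.8 kcal/mol comes to 26.9 kcal/mol; the calculation at ωB97M-V/def2-TZVP has 26.4 kcal/mol; the two values lie 0.5 kcal/mol apart, inside the margin.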